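In `C[CH:8]=[N+:6]=[N-:9].C[C:5]1=[CH:1]C1>>C[C@@H:8]1[N:6]=[N:9][C@H:1]2C[C@@:5]12C` two new bonds have to be made: C8-C5 joins the carbon end of the diazo compound to the methyl-bearing alkene carbon, and N9-C1 joins the terminal nitrogen to the other alkene carbon. No bond is broken outright. C8-N6 drops to a single bond, and C5-C1 drops to a single bond. Between N6 and N9 the structures show a double bond on both sides of the arrow. As drawn, from left to right, this step is a 1,3-dipolar cycloaddition of a diazo compound to an alkene.

The diazo compound, `C[CH:8]=[N+:6]=[N-:9]`, offers a chain of three reacting atoms: C8, N6 and N9. As drawn, N6 carries the formal positive charge and N9 the formal negative charge, while C8 is joined to N6 by a double bond. C8 carries a methyl group and one hydrogen, and neither nitrogen carries a substituent. The alkene, `C[C:5]1=[CH:1]C1`, is a three-membered carbon ring made up of C5, C1 and one unlabelled methylene carbon. The double bond between C5 and C1 is part of that ring, and the methylene carbon is bonded to both of these atoms, standing next to each reacting carbon. C5 carries a methyl group and no hydrogen, whereas C1 carries one hydrogen. The new bond C8-C5 therefore links the two methyl-bearing carbons, and the new bond N9-C1 links the unsubstituted nitrogen to the hydrogen-bearing carbon.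

The product, `C[C@@H:8]1[N:6]=[N:9][C@H:1]2C[C@@:5]12C`, contains a five-membered ring of C8, N6, N9, C1 and C5, with a double bond between the two nitrogens. This ring shares the bond between C1 and C5 with the three-membered ring, which survives the step, so the product is bicyclic. It carries no formal charges, and it is drawn with a defined configuration at C8, C1 and C5. C5 ends up bonded to four carbons: C8, C1, the methylene carbon and its methyl carbon. At the saddle point the reacting atoms C8, N6, N9, C1 and C5 form a ring of five atoms.

At B3LYP-D3(BJ)/def2-SVP in the gas phase: electronic energies, counted from the complex of the two partners; a bond's progress is the share made of its change in Wiberg bond order between the path's two ends. 11.2 kcal/mol up to the saddle point, -54.1 kcal/mol from end to end of the path. The saddle point has C8-C5 at 2.33 Å (bond order 0.27) and N9-C1 at 2.38 Å (bond order 0.23). There the two forming bonds have come 24% of their way on the mean; in its class, 657 steps computed alike, the median is 34% and eight of ten lie between 27% and 39%: this step lies under the lower end of that span. Halved at the median of their reaction energies, -23.3 kcal/mol, these steps show a median of 32% at the saddle points of the more downhill half and of 37% in the other half: in this class the bonds have come less far at the saddle points of the more downhill steps; this step is of the more downhill half. Its class beside two others computed alike, in the order of their median reaction energies; each gives that median and the median of how far the bonds have come at the saddle points: 223 steps of the kind a 1,3-dipolar cycloaddition of a nitrone to an alkyne: -43.3 kcal/mol, 31%; this step's own class, 657 steps: -23.3 kcal/mol, 34%; 34 steps of the kind a Nazarov cyclisation: -2.8 kcal/mol, 45%. A next step of this step's class has 7 points to allow for around the class's median: eight of ten or more of its steps keep within that; less far the more downhill that next step is. For steps of this kind the more reliable ωB97M-V/def2-TZVP puts the reaction energy about 8 kcal/mol lower than B3LYP-D3(BJ)/def2-SVP does, which would make it about -62 kcal/mol for this step. At ωB97M-V/def2-TZVP the median reaction energy for this step's class would be about -31 kcal/mol in place of -23.3 kcal/mol.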